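At the reactant end of the path stands `O=[C:9]1NC=[CH:8][CH2:3]1`, a ring of five atoms in which the carbonyl carbon C9 is bonded to the ring nitrogen on one side and to the methylene carbon C3 on the other. C3 is in turn bonded to C8, an alkene carbon that carries the hydrogen H8. The product, `O=[CH:9]NC=[C:8]=[CH2:3]`, is an open chain. Reading one structure against the other gives the list of changes. C9-C3 breaks, so the ring opens. C8-H8 breaks, and C9-H8 forms, so the hydrogen ends on the carbonyl carbon and turns it into a formyl group on nitrogen. C3-C8 rises to a double bond, which leaves C8 as the middle carbon of an allene. The reacting atoms C9, C3, C8 and H8 form a ring of four atoms at the transition state.

Three questions are open. Where on the path does the transition state lie? How high is it? In which order do the two bonds to H8 change?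

Two conventions are needed for what comes next. On the energies, what follows is electronic energy at B3LYP-D3(BJ)/def2-SVP in the gas phase wherever nothing else is named, with each barrier counted from the minimum at the reactant end of the path. On the electronic descriptors, the charges are IAO charges and the bond orders are of Wiberg's kind, in the IAO basis.

The hydrogen has to leave one carbon and reach another across the four-membered arrangement, and the ring bond has to open in the same step. The thing to look at on the way up is therefore where H8 stands between its two carbons and how long the ring bond has become. The calculation finds that at 24% of the stretch of the path in which the bonds change the electronic energy at B3LYP-D3(BJ)/def2-SVP in the gas phase is 128.5 kcal/mol above the minimum at the reactant end of the path, with C9-H8 at 2.02 Å (bond order 0.01), C8-H8 at 1.30 Å (0.35), C9-C3 at 1.79 Å (0.72).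

As to the location of the saddle point, the transition state lies at 36% of the stretch of the path in which the bonds change. Its height comes out as a barrier of 136.3 kcal/mol in electronic energy above the minimum at the reactant end of the path at B3LYP-D3(BJ)/def2-SVP in the gas phase. A single-point evaluation on the same geometries gives a barrier of 136.4 kcal/mol in electronic energy above the minimum at the reactant end of the path at ωB97M-V/def2-TZVP//B3LYP-D3(BJ)/def2-SVP in the gas phase.

Beyond the saddle point the same three distances are worth reading again, with attention to which carbon now holds the hydrogen and to what remains of the ring bond. The calculation finds that at 49% of the stretch of the path in which the bonds change the electronic energy at B3LYP-D3(BJ)/def2-SVP in the gas phase is 127.6 kcal/mol above the minimum at the reactant end of the path, with C9-H8 at 1.62 Å (bond order 0.15), C8-H8 at 1.87 Å (0.02), C9-C3 at 1.97 Å (0.27).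

What remains is the sequence of the two bonds to the migrating hydrogen. Only this pair is treated here; the calculation assigns no sequence to the ring bond relative to either of them, and none is claimed. For the hydrogen itself, along the path C8-H8 changes before C9-H8.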